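`Clc1ccc([C:4]#[N+:3][S-:9])cc1.C[C:1]#[CH:5]>>C[c:1]1[c:4](-c2ccc(Cl)cc2)[n:3][s:9][cH:5]1`

`Clc1ccc([C:4]#[N+:3][S-:9])cc1.CO[C:1]#[CH:5]>>CO[c:1]1[c:4](-c2ccc(Cl)cc2)[n:3][s:9][cH:5]1`

Each of the two reactions drawn here, read from left to right, is a 1,3-dipolar cycloaddition of a nitrile sulfide to an alkyne.

Both reactions start from the same nitrile sulfide, in which carbon C4 is triply bonded to nitrogen N3 and N3 carries the sulfur S9. The drawing places a formal positive charge on N3 and a formal negative charge on S9. C4 also bears a benzene ring with a chlorine para to it. The partner in each case is a terminal alkyne, with C1-C5 as its triple bond and a hydrogen on C5. Two bonds form in each reaction, C4-C1 and S9-C5, and no bond breaks as drawn. C4-N3 and C1-C5, both triple bonds in the reactants, become ring bonds of the product. The one group that is changed stands on C1: the methyl member has a methyl group there, and the methoxy member has a methoxy group joined to C1 through its oxygen. C1 takes on a new bond, so the group sits directly on a reacting atom, with C5 next to it. Each product holds a five-membered ring of three carbons, one nitrogen and one sulfur. Its atoms run C1, C4, N3, S9, C5 and back to C1. In both products C4 keeps the chlorophenyl ring, C5 keeps its hydrogen, and C1 keeps the methyl or methoxy group.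

Which barrier is the lower is said only for gaps over 1.0 kcal/mol; both members' barriers are counted from the separated molecules; every barrier below is an electronic energy in the gas phase; one set of geometries, from B3LYP-D3(BJ)/def2-SVP, serves both levels.

At B3LYP-D3(BJ)/def2-SVP one finds a barrier of 9.9 kcal/mol for the methyl member and of 7.9 kcal/mol for the methoxy member: the two lie 2.0 kcal/mol apart, and the methoxy member has the lower barrier.

For the methyl member the barrier at ωB97M-V/def2-TZVP is 13.3 kcal/mol, for the methoxy member it is 12.0 kcal/mol: the two lie 1.3 kcal/mol apart, and the methoxy member has the lower barrier.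

The barriers move by +3.4 kcal/mol for the methyl member and by +4.1 kcal/mol for the methoxy member between B3LYP-D3(BJ)/def2-SVP and ωB97M-V/def2-TZVP; the methoxy member's barrier less the methyl member's makes a gap of -2.0 kcal/mol before the change and of -1.3 kcal/mol after, a move of 0.7 kcal/mol.

Over 312 counted pairs, made of 247 reactions of this class, a barrier's move has a median size of 3.8 kcal/mol, a gap's move one of 0.3 kcal/mol, and eight of ten gaps move by no more than 0.7 kcal/mol; counted over the 99 pairs whose gap is called at B3LYP-D3(BJ)/def2-SVP: the same order at ωB97M-V/def2-TZVP in 84, the other order in none, too close to call in 15; the count holds this pair too.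

When a further pair of the class is taken up, the gap at B3LYP-D3(BJ)/def2-SVP carries over to ωB97M-V/def2-TZVP as it is, within 0.7 kcal/mol in eight cases of ten; the barriers themselves move at least twice as far: 3.8 kcal/mol in the median against 0.3 kcal/mol; these numbers leave aside how near either level comes to the truth.

Here the gap moves by 0.7 kcal/mol and so lies within the 0.7 kcal/mol that eight of ten keep; and the order stands: the lower barrier is the methoxy member's at B3LYP-D3(BJ)/def2-SVP and at ωB97M-V/def2-TZVP.

How often such an estimate holds was counted on some computed cases of the class; for further cases it may hold less often.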